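The question is what number "the barrier" stands for in the step `[c:5]1([Cl:8])ccnc(c1)-c1nn2c(CCCC2)c1.c1ccc[n-:7]1>>[Cl-:8].C1n2c(cc(n2)-c2ncc[c:5](-[n:7]3cccc3)c2)CCC1`.

In the substrate `c1(c[c:5](ccn1)[Cl:8])-c1cc2CCCCn2n1`, C5 carries Cl8 and has two ring carbons beside it, each bearing a hydrogen. The ring nitrogen of the pyridine ring sits para to C5. One neighbour of C5 is bonded to the ring carbon that carries the fused group, and that carbon is bonded to the ring nitrogen. The fused group is a pyrazole ring joined to a six-membered ring with four methylene groups. The pyrrolide `c1[n-:7]ccc1` is a five-membered ring. Its nitrogen, N7, bears the negative formal charge. Comparing the two sides as drawn, C5-N7 forms and Cl8-C5 breaks. In kind, the step is an attack by an anion at a halogen-bearing aromatic carbon.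

How high does the saddle point lie? Does that number change with the kind of energy? Does it change with the zero of the count?

For this step, the scale is gas-phase electronic energy, from the separated molecules, unless noted. Coordinates and energies rest on the neural network potential OrbMol v2. The calculation gives the saddle point a 4.6 kcal/mol barrier above the isolated molecules, in electronic energy. One starting conformer underlies the barrier.

In the treatment of low modes after Grimme, the entropy of each vibration lies between that of a harmonic oscillator and that of a free rotor, and the softer the vibration, the closer to the rotor, while zero-point energy and enthalpy stay harmonic. The saddle point now stands at a 17.0 kcal/mol barrier above the separated molecules, in free energy (298 K, 1 atm, Grimme's treatment of low modes). Put as a shift, the barrier counted from the isolated molecules climbs by 12.4 kcal/mol once free energy replaces electronic energy.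

From where is the barrier counted? The two partners can be taken as separate molecules or as the pair they form. Counting from the partners' complex instead of the separated molecules puts 10.6 kcal/mol on the electronic barrier. For the pair, the computed figure is a 15.2 kcal/mol barrier above the complex of the two partners, in electronic energy. Its free-energy counterpart is a 16.2 kcal/mol barrier above the two partners' complex, in free energy.

What remains is where the step leads. This step has a reaction energy that comes to -41.1 kcal/mol between the two end minima, the products staying together as one complex (a count from the complex of the reactants, not from the separate molecules), in electronic energy. The potential approximates ωB97M-V in def2-TZVPD. The energy of the saddle point was lowered by three tenths of a kcal/mol, to agree with DFT on related steps.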